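Notes to self, read the drawing before anything else: `CS[C:3](=[S:4])[O:6][CH2:9][C@H:2](F)C=O>>CS[C:3]([SH:4])=[O:6].O=C[C:2](F)=[CH2:9]`. C2 carries a fluorine, an aldehyde group and H2, and it is bonded to the methylene carbon C9. C9 is bonded to O6, and O6 is bonded to C3. C3 bears the thiocarbonyl sulfur S4 and a methylthio group. The fluorine, the aldehyde group and the methylthio group stay on their carbons in the drawing.

The step drawn here, read from left to right, is a Chugaev elimination.

H2 has to move from C2 to S4, so H2-S4 forms and H2-C2 breaks; C9-O6 breaks as well. C2-C9 rises to a double bond, O6-C3 rises to a double bond, and C3-S4 drops to a single bond. One fragment is `CS[C:3](=[O:6])[SH:4]`, where S4 holds the former H2 and O6 is the carbonyl oxygen on C3. The other is `[CH2:9]=[C:2](F)C=O`, with the fluorine and the aldehyde group on C2 of the new double bond. H2, C2, C9, O6, C3 and S4 make up a ring of six atoms at the transition state.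

From these structures the forecaster reasoned that the aldehyde on C2 would make H2 somewhat acidic. The forecaster expected the conjugating aldehyde to lower the barrier. The forecaster reasoned that H2 would be pulled away from C2 before it was anchored on S4, so the weakening of H2-C2 should begin ahead of the growth of H2-S4. The forecaster expected one concerted event with no intermediate. The forecaster pictured a central transition state, with H2 partly transferred and C9-O6 stretched but not severed.

Now the path, with its conventions. Energies are given in electronic energy at B3LYP-D3(BJ)/def2-SVP in the gas phase and a barrier is counted from the minimum at the reactant end of the path, unless something else is named. The bond orders are of Wiberg's kind, in the IAO basis and the charges are IAO charges.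

For H2 and C9-O6, at 24% of the stretch of the path in which the bonds change, the electronic energy at B3LYP-D3(BJ)/def2-SVP in the gas phase is 14.3 kcal/mol above the minimum at the reactant end of the path, with H2-S4 at 2.04 Å (bond order 0.09), H2-C2 at 1.11 Å (0.80), C9-O6 at 1.46 Å (0.89).

Where does the transition state lie? The transition state is reached at 73% of the stretch of the path in which the bonds change. The calculation gives a barrier of 44.4 kcal/mol at ωB97M-V/def2-TZVP//B3LYP-D3(BJ)/def2-SVP in the gas phase, in electronic energy, above the minimum at the reactant end of the path. Beside it stands a barrier of 37.9 kcal/mol at B3LYP-D3(BJ)/def2-SVP in the gas phase, in electronic energy, above the minimum at the reactant end of the path. The blind forecast of 31.0 kcal/mol for the barrier in electronic energy above the minimum at the reactant end of the path at B3LYP-D3(BJ)/def2-SVP in the gas phase came out 6.9 kcal/mol too low.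

How far have the bonds moved at that saddle point? The blind forecast that the transition state would be central holds: at the transition state the three forming and breaking bonds stand, on average, at 54% of their change in bond order; under 40% counts as early and over 60% as late, so it is central; the per cent of the stretch measures something else, the place on the way. H2-C2 and C9-O6 are about equally far along at the transition state.

Do C9-O6 and H2-S4 change together or one after the other? Along the path C9-O6 and H2-S4 change together. H2-S4 reaches half of its change at 72% of the stretch of the path in which the bonds change, and H2-C2 reaches half of its change at 72% of that stretch. As for H2-C2 set against H2-S4, the blind forecast that H2-C2 would change before H2-S4 along the path stays open: the calculation does not settle it. The forecast that the path would run in one stage holds: along the path the bonds change in one stage.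

Back to H2 and C9-O6 once more: at 100% of the stretch of the path in which the bonds change, the electronic energy at B3LYP-D3(BJ)/def2-SVP in the gas phase is 22.3 kcal/mol above the minimum at the reactant end of the path, with H2-S4 at 1.35 Å (bond order 0.92), H2-C2 at 2.01 Å (0.04), C9-O6 at 2.17 Å (0.11). The point at 100% of that stretch is not the path's end: its energy stands 20.0 kcal/mol above the minimum at the product end of the path. The step has a 2.3 kcal/mol reaction energy at B3LYP-D3(BJ)/def2-SVP in the gas phase, in electronic energy, between the minima at the two ends of the path.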